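`C[C:8]#[N+:3][N-:9]/[CH:2]=[C:4](/C(F)F)[CH3:6]`

The bond to be made is H6-C8 and the bond to be broken is H6-C6 in the reaction `C[C:8]#[N+:3][N-:9]/[CH:2]=[C:4](/C(F)F)[CH3:6]>>C/[CH:8]=[N:3]/[N:9]=[CH:2]\[C:4](C(F)F)=[CH2:6]`. The step drawn here, read from left to right, is a [1,6] shift of hydrogen from a methyl group, cis to the dipole on the far carbon of the vinyl group, to the nitrile carbon of an N-vinyl nitrile imine, giving an azine. This shift is one of two rival steps of this nitrile imine, and this calculation does not show it to beat the other, ring closure to a 4H-pyrazole. Both sides are single molecules and isomers of each other. The reactant is a nitrile imine with a formal positive charge on N3 and a formal negative charge on N9. Its nitrile carbon C8 carries a methyl group and no hydrogen. C6 is the carbon of the methyl group that holds H6, and the vinyl carbon C4 that bears this methyl group also bears a difluoromethyl group. C8, N3, N9, C2, C4 and C6 make up an open chain of six atoms, with H6 on the C6 end in the reactant and on the C8 end in the product. Along this chain the reactant has a triple bond, N3-C8, and a double bond, C4-C2. The product is an azine with no formal charge on any atom. N3-C8 is a double bond there, C2-N9 rises to a double bond, C4-C2 drops to a single bond and C6-C4 rises to a double bond. C8 now carries the former H6 and its methyl group, and C6, with two hydrogens, is a methylene end. Everything here is at B3LYP-D3(BJ)/def2-SVP in the gas phase, the geometries and harmonic frequencies too; in this class one molecule becomes another; both reaction energies are taken between the reactant and the product, each at its lowest located minimum, the reactant side's energy being taken off the product side's; ideal gases, 1 atm for each species, 298.15 K: so the free energies are defined; the entropy term is the step's change of entropy times minus the temperature, and entropy that is lost gives that term a plus sign. The correction of this step is +2.3 kcal/mol: its reaction energy is -16.4 kcal/mol in electronic energy and -14.1 kcal/mol in free energy. This correction is made of +0.2 kcal/mol in zero-point energy and thermal enthalpy and +2.1 kcal/mol in the entropy term. Taking every class together, over 17,607 computed steps in which one molecule becomes another, none larger than 26 non-hydrogen atoms, the median correction is +0.1 kcal/mol, four in five from -1.6 kcal/mol to +3.1 kcal/mol; where no class is known, the rule by the count of molecules adds nothing to the electronic reaction energy; keep a margin of 3.0 kcal/mol. Among 99 counted steps of this class the median correction is +1.4 kcal/mol; +0.6 kcal/mol to +2.5 kcal/mol holds four in five; this step lies inside that range. The reaction energy in free energy of a further step of this class is estimated as its electronic reaction energy plus 1.4 kcal/mol, the margin being 1.1 kcal/mol (how far that range reaches from its median: at least four in five of the counted steps stay within that margin); the two margins come from how far the corrections scatter; the error of the level itself is in neither; 1.1 kcal/mol on a median correction of 1.4 kcal/mol: more than half: what the class adds for a further step is the direction of the correction more than a number. On this step the rule by the count of molecules adds nothing: -16.4 kcal/mol against -14.1 kcal/mol computed, 2.3 kcal/mol apart, inside the count's margin of 3.0 kcal/mol. The class's rule, worked likewise: -16.4 kcal/mol plus 1.4 kcal/mol gives -15.0 kcal/mol, and that lies 0.9 kcal/mol from the computed -14.1 kcal/mol, inside the class's margin of 1.1 kcal/mol; on this step the class's rule is the closer of the two.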